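Which bonds change in the step `c1nc2ncnc-2[c:8]([O-:6])n1Cc1ccc(cc1)[N+](=O)[O-].[Br:3][CH2:9]C=C>>c1(ccc(cc1)Cn1[c:8](c2ncnc-2nc1)[O:6][CH2:9]C=C)[N+]([O-])=O.[Br-:3]`, what does its transition state look like, and how high is its barrier?

O6-C9 has to form and C9-Br3 has to break. C9 is the one atom that both bonds share. What happens here is an SN2 attack on an alkyl halide by an aryloxide. In the substrate, O6 bears the formal negative charge and has a single neighbour, C8. C8 is a ring carbon of the fused bicycle, and it is joined to the ring nitrogen that carries the benzyl group. That benzyl group has a nitro group on its benzene ring, para to the methylene link. In the allyl bromide, C9 is a methylene carbon that bears Br3 and a vinyl group. In the product, O6 is bonded to both C8 and C9, and Br3 stands alone as bromide.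

Three things are open from these drawings: the geometry at the saddle point, the bonding there, and the direction in which charge moves. The allyl bromide has C9-Br3 measuring 1.97 Å at the start of the path. How far apart do the reacting atoms stand at the saddle point? The computed structure shows lengths of 1.86 Å for O6-C9 and 2.73 Å for C9-Br3 in the transition state. The product has an O6-C9 separation of 1.46 Å at the end of the path.

How much bonding do these distances carry? For this question, GFN2-xTB yielded the Wiberg bond orders and the charges. The saddle point has a bond order of 0.47 for O6-C9 in the transition structure and a bond order of 0.25 for C9-Br3. And what of C8-O6, the bond that ties O6 to the ring? Here the computed value is a bond order of 1.34 for C8-O6.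

Which partner gives electrons? In the calculation, the substrate has given up charge at the transition state, and the allyl bromide has taken up charge at the transition state.

How large is the barrier, and where does the step finish? For the energies, gas-phase free energy (low modes after Grimme, 298 K, 1 atm) is meant, measured from the separated molecules, if nothing else is said. Both geometries and energies come from the neural network potential OrbMol v2. The computation shows a 25.2 kcal/mol barrier. For the whole step it finds a reaction energy that comes to 23.3 kcal/mol between the separate, relaxed molecules of both sides. The barrier is that of a single starting conformer. The potential approximates ωB97M-V with def2-TZVPD.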